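Student: What does it take for this sulfine and this alkyne to close a ring?

Tutor: How far have the new bonds come at the transition state, and how high does that point lie? Let us start from the drawing: `C/[C:7](C(=O)C(F)(F)F)=[S+:9]\[O-:8].C[C:1]#[C:5]C(F)F>>C[C@@:7]1(C(=O)C(F)(F)F)[S:9][O:8][C:1](C)=[C:5]1C(F)F`.

The step drawn here, read from left to right, is a 1,3-dipolar cycloaddition of a sulfine (a thiocarbonyl oxide) to an alkyne. This sulfine has two forms, and this step starts from the one with the larger group on carbon across from the oxygen; its barrier and reaction energy count from that form alone.

Partner A is `C/[C:7](=[S+:9]\[O-:8])C(=O)C(F)(F)F`, which bears C7, O8 and S9, and partner B is `C[C:1]#[C:5]C(F)F`, which bears C1 and C5. Now read the structures. C7 bears a methyl group and a carbonyl group that carries a trifluoromethyl group, and it is double-bonded to S9. S9 has a formal positive charge and is joined to O8, which has a formal negative charge. Across the triple bond, C1 carries a methyl group and C5 carries a difluoromethyl group. Two bonds form, C7-C5 and O8-C1, so a ring of five atoms closes: C7, S9, O8, C1 and C5. C7-S9 drops to a single bond, and the triple bond C5-C1 becomes a double bond. That leaves several questions open. How long are the new contacts at the saddle point? How far has each bond travelled? Which partner gives electrons?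

The optimised saddle point, with a single imaginary frequency of 396i cm-1, has 2.18 Å for C7-C5 and 2.17 Å for O8-C1 at the transition state. Set beside these stand C7-C5 measuring 1.52 Å at the product end of the path and O8-C1 measuring 1.36 Å.

To follow the electrons, we need bond orders and charges: charges are IAO charges and bond orders are Wiberg bond orders in the IAO basis, at B3LYP-D3(BJ)/def2-SVP. The saddle point carries a bond order of 0.35 for C7-C5 at the transition state and a bond order of 0.29 for O8-C1. Inside the partners we find a bond order of 1.24 for C7-S9, a bond order of 2.36 for C5-C1 and a bond order of 1.18 for S9-O8. On average the two forming bonds stand at 31% of their change in bond order, and this is an early transition state.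

Now the direction of the electron flow. Partner B has given up 0.07 e of charge at the transition state. Among the frontier orbitals, the gap from the HOMO of partner B to the LUMO of partner A at B3LYP-D3(BJ)/def2-SVP, 4.0 eV, is smaller than the gap from the HOMO of partner A to the LUMO of partner B at B3LYP-D3(BJ)/def2-SVP, 7.9 eV.

Does the path stop at an intermediate on the way? The path has a single stage.

That leaves the energies, and unless something else is named, an energy here is a free energy (harmonic, 1 atm) at ωB97M-V/def2-TZVP on geometries from B3LYP-D3(BJ)/def2-SVP in the gas phase and a barrier is counted from the complex of the two partners. For the climb, the calculation gives a 32.5 kcal/mol barrier at ωB97M-V/def2-TZVP//B3LYP-D3(BJ)/def2-SVP in the gas phase, in free energy (harmonic, 1 atm), above the complex of the two partners. Where does the step end? Its two ends are separated by a reaction energy of -39.6 kcal/mol at ωB97M-V/def2-TZVP//B3LYP-D3(BJ)/def2-SVP in the gas phase, in free energy (harmonic, 1 atm), between the minima at the two ends of the path.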